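`C[Si-:3](C)[S@@H+:7]C1(c2ccc(Cl)cc2)CC1`

Two methyl groups stand on the silicon atom Si3, and a substituted cyclopropyl group stands on the sulfur atom S7, in the reaction as drawn: `C[Si-:3](C)[S@@H+:7]C1(c2ccc(Cl)cc2)CC1>>C[SiH:3](C)[S:7]C1(c2ccc(Cl)cc2)CC1`. The step drawn here, read from left to right, is a shift of a hydrogen from sulfur to silicon in the Lewis adduct of a silylene with a single thiol molecule, the second half of the insertion into the S-H bond, computed in the gas phase. In the reactant, Si3 carries a formal negative charge and three substituents: the two methyl groups and S7. S7 carries a formal positive charge and also three substituents: Si3, the hydrogen H7 and a carbon of the cyclopropane ring. The molecule is neutral overall, with its two formal charges on adjacent atoms. The ring carbon bonded to S7 is quaternary: beyond S7, it holds the two methylene groups of the three-membered ring and a para-chlorophenyl group. The two bonds that change as drawn both involve H7: S7-H7 breaks and Si3-H7 forms. In the product `C[SiH:3](C)[S:7]C1(c2ccc(Cl)cc2)CC1`, Si3 bears the former H7 as its new fourth substituent, S7 bears two substituents, Si3 and the ring carbon, and the formal charges of the reactant are gone. Both barriers start from the reactant at its lowest located minimum; B3LYP-D3(BJ)/def2-SVP is the level of geometries, harmonic frequencies and energies alike; the gas is ideal, 1 atm, 298.15 K; in this class one molecule passes through the saddle point. Zero-point energy, thermal enthalpy and entropy all change on the way up; the first two changes, and minus the temperature times the third, make the electronic barrier a free energy of activation. In free energy the barrier of this step reads 8.2 kcal/mol, in electronic energy 10.7 kcal/mol: they differ by the correction, -2.5 kcal/mol. Taken alone the entropy term amounts to -0.3 kcal/mol; with one molecule, translation is kept and rotation nearly so, and what changes is vibration. In the 141 steps counted for this class the median correction is -2.2 kcal/mol, four in five from -2.8 kcal/mol to -1.7 kcal/mol; this step's correction lies inside that range. For a further step of the class: its electronic barrier less 2.2 kcal/mol, margin 0.6 kcal/mol: enough in at least four of five counted steps. Checked on this step itself: 8.5 kcal/mol from the rule, 8.2 kcal/mol from the calculation, a distance of 0.3 kcal/mol, inside the margin.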